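Two bonds have to be made between `Clc1ccccc1[N:6]=[N+:5]=[N-:3]` and `CO/[CH:7]=[CH:2]/C`: N6 must pick up one alkene carbon and N3 the other. Nothing has to come off either molecule, and every atom of both ends up in the product. In the drawn product C2-C7 drops to a single bond, and N6-N5 drops to a single bond as well.

Now look at what each atom carries. N6 holds the chlorophenyl ring, N5 is the middle atom of the chain, and N3 is the bare terminal nitrogen. C7 holds the methoxy group and C2 holds the methyl group, and each of those two carbons also has one hydrogen. The two ends of one molecule can meet the two ends of the other in two ways, and that is the fork.

One pairing is `Clc1ccccc1[N:6]=[N+:5]=[N-:3].CO/[CH:7]=[CH:2]/C>>CO[C@H:7]1[N:3]=[N:5][N:6](c2ccccc2Cl)[C@@H:2]1C`: N6-C2 forms, N3-C7 forms, and the product is `CO[C@H]1N=NN(c2ccccc2Cl)[C@@H]1C`. This is the methoxy-bearing carbon at terminal nitrogen path. The other pairing is `Clc1ccccc1[N:6]=[N+:5]=[N-:3].CO/[CH:7]=[CH:2]/C>>CO[C@@H:7]1[N:6](c2ccccc2Cl)[N:5]=[N:3][C@H:2]1C`: N6-C7 forms, N3-C2 forms, and the product is `CO[C@H:7]1[C@H:2](C)[N:3]=[N:5][N:6]1c1ccccc1Cl`. This is the methoxy-bearing carbon at substituted nitrogen path. The reagents are the same in both, and the atoms that take new partners are the same four: N6, N3, C2 and C7. Both products are five-membered rings with three nitrogens in a row and two carbons. The two rings are isomers with the same atoms, so the drawing alone has to show which carbon went where.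

By bond order is meant the Wiberg bond order in the IAO basis, by charge the IAO charge, at B3LYP-D3(BJ)/def2-SVP. A few things are open for anyone choosing between these two drawings. How far have the new bonds come at each transition state? Are the two bonds of a pair equally long there? Which pairing has the smaller barrier, and by how much?

Both transition states have the reacting atoms in a ring of five atoms. Start with the pairing that joins N3 to C7. N6-C2 at the transition state of the methoxy-bearing carbon at terminal nitrogen path, 2.14 Å, and N3-C7, 2.15 Å, are about the same. For the other pairing the optimised structure has lengths of 2.24 Å for N6-C7 and 2.05 Å for N3-C2 at the transition state of the methoxy-bearing carbon at substituted nitrogen path. Where on the way to the rings do these two structures stand? The transition state is early in both paths.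

Now the heights. What follows is electronic energy at ωB97M-V/def2-TZVP on geometries from B3LYP-D3(BJ)/def2-SVP in the gas phase, with each barrier counted from the separated molecules, wherever nothing else is named. Between the two pairings, from the methoxy-bearing carbon at terminal nitrogen path to the methoxy-bearing carbon at substituted nitrogen path the barrier in electronic energy above the separated molecules at ωB97M-V/def2-TZVP//B3LYP-D3(BJ)/def2-SVP in the gas phase goes down by 2.9 kcal/mol, from 20.4 kcal/mol to 17.5 kcal/mol. The methoxy-bearing carbon at substituted nitrogen path is favoured over the methoxy-bearing carbon at terminal nitrogen path, of the paths computed.

What sets the two transition states apart? Look again at the two new bonds of the pairing that joins N6 to C7. At the transition state of the methoxy-bearing carbon at substituted nitrogen path, N6-C7 is less advanced than N3-C2.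

The charges come next, starting with the nitrogen that holds the aryl ring. The charge on N6 at the transition state of the methoxy-bearing carbon at substituted nitrogen path, -0.22 e, is more negative than that at the transition state of the methoxy-bearing carbon at terminal nitrogen path, -0.19 e. The alkene carbons can be set side by side too. In one structure the calculation finds a charge of 0.06 e on C7 at the transition state of the methoxy-bearing carbon at terminal nitrogen path and a charge of -0.11 e on C2. The other structure has a charge of 0.11 e on C7 at the transition state of the methoxy-bearing carbon at substituted nitrogen path and a charge of -0.17 e on C2.

Then come the products, the two rings drawn above. The reaction energy in electronic energy between the separate, relaxed molecules of the two sides at ωB97M-V/def2-TZVP//B3LYP-D3(BJ)/def2-SVP in the gas phase on the methoxy-bearing carbon at terminal nitrogen path, -32.8 kcal/mol, is higher than that on the methoxy-bearing carbon at substituted nitrogen path, -35.5 kcal/mol. There is a second pair of barrier values to set beside the ones given: the barrier in electronic energy above the separated molecules at B3LYP-D3(BJ)/def2-SVP in the gas phase on the methoxy-bearing carbon at substituted nitrogen path, 11.6 kcal/mol, is lower than that on the methoxy-bearing carbon at terminal nitrogen path, 14.6 kcal/mol.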